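`CC[C:1]1=[C:3](C(C)(C)C)[O:5][C:2](=[O:7])[C:9]1=[O:4]`

Look at the molecule as drawn before anything happens. You have a five-membered ring. C1 carries an ethyl group, C3 carries a tert-butyl group, and a ring double bond joins C1 and C3. O5 links C3 to C2, C2 bears the carbonyl oxygen O7, and its other ring neighbour C9 bears the carbonyl oxygen O4.

The step you are looking at is `CC[C:1]1=[C:3](C(C)(C)C)[O:5][C:2](=[O:7])[C:9]1=[O:4]>>CC[C:1]([C:3](C(C)(C)C)=[O:5])=[C:9]=[O:4].[C-:2]#[O+:7]`.

The step drawn here, read from left to right, is a loss of carbon monoxide from a furan-2,3-dione to an alpha-oxoketene.

What changes? O5-C2 breaks and C2-C9 breaks. Both bonds sit at C2, and C2 leaves with O7 as carbon monoxide. O5-C3 rises to a double bond, C9-C1 rises to a double bond, and C1-C3 drops to a single bond.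

What would you expect from these structures? The forecaster pictured one concerted but asynchronous cleavage of the ring. It reasoned that O5 would push its lone pair toward C3 as the bond to C2 stretched. The growing ketene should gain conjugation with the new carbonyl at C3. The forecaster thought the barrier would hinge on this cleavage of a ring with two adjacent carbonyls.

And the energy balance? The forecaster reasoned that two sigma bonds would be traded for the triple bond of carbon monoxide and a new cumulated double bond in the ketene. It also thought that conjugation would be gained. It still expected an uphill outcome in electronic energy.

Now you need a convention for the energies: the level is ωB97M-V/def2-TZVP//B3LYP-D3(BJ)/def2-SVP in the gas phase and the energies are given in electronic energy, unless something else is named; a barrier is counted from the reactant at its lowest located minimum.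

How high is the saddle point? The calculation arrives at a barrier in electronic energy above the reactant at its lowest located minimum at ωB97M-V/def2-TZVP//B3LYP-D3(BJ)/def2-SVP in the gas phase that comes to 35.0 kcal/mol. The blind forecast of 35.0 kcal/mol for the barrier in electronic energy above the reactant at its lowest located minimum at ωB97M-V/def2-TZVP//B3LYP-D3(BJ)/def2-SVP in the gas phase was exactly right, which counts as a hit.

Is that the only number you could quote? Zero-point energy brings you to a barrier in electronic energy with zero-point energy above the reactant at its lowest located minimum at ωB97M-V/def2-TZVP//B3LYP-D3(BJ)/def2-SVP in the gas phase that comes to 32.0 kcal/mol. Next comes a barrier in enthalpy above the reactant at its lowest located minimum at ωB97M-V/def2-TZVP//B3LYP-D3(BJ)/def2-SVP in the gas phase that comes to 32.8 kcal/mol. The harmonic treatment then gives a barrier in free energy (harmonic, 1 atm) above the reactant at its lowest located minimum at ωB97M-V/def2-TZVP//B3LYP-D3(BJ)/def2-SVP in the gas phase that comes to 30.8 kcal/mol.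

What about the soft vibrations? The treatment of low modes after Grimme gives each vibration an entropy between that of a harmonic oscillator and that of a free rotor, closer to the rotor the softer the vibration, while zero-point energy and enthalpy stay harmonic. With it you reach a barrier in free energy (low modes after Grimme, 1 atm) above the reactant at its lowest located minimum at ωB97M-V/def2-TZVP//B3LYP-D3(BJ)/def2-SVP in the gas phase that comes to 31.0 kcal/mol.

And the standard state? The harmonic treatment now gives a barrier in free energy (harmonic, 1 M) above the reactant at its lowest located minimum at ωB97M-V/def2-TZVP//B3LYP-D3(BJ)/def2-SVP in the gas phase that comes to 30.8 kcal/mol. The Grimme treatment gives a barrier in free energy (low modes after Grimme, 1 M) above the reactant at its lowest located minimum at ωB97M-V/def2-TZVP//B3LYP-D3(BJ)/def2-SVP in the gas phase that comes to 31.0 kcal/mol.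

Where does the step lead? The path ends with a 16.9 kcal/mol reaction energy in electronic energy between the minima at the two ends of the path at ωB97M-V/def2-TZVP//B3LYP-D3(BJ)/def2-SVP in the gas phase. The same two minima give a 23.3 kcal/mol reaction energy in electronic energy between the minima at the two ends of the path at B3LYP-D3(BJ)/def2-SVP in the gas phase. The separated products give a 15.7 kcal/mol reaction energy in electronic energy between the separate, relaxed molecules of the two sides at ωB97M-V/def2-TZVP//B3LYP-D3(BJ)/def2-SVP in the gas phase. The blind forecast of 10.0 kcal/mol for the reaction energy in electronic energy between the separate, relaxed molecules of the two sides at ωB97M-V/def2-TZVP//B3LYP-D3(BJ)/def2-SVP in the gas phase was 5.7 kcal/mol too low.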